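`CO[B:6](OC)[CH2:5][CH:2]=[CH2:8].FC(F)C[CH:7]=[O:1]`

Start with the ring: at the saddle point of this step the reacting atoms form a ring of six atoms, a boat, and going round it gives O1, C7, C8, C2, C5, B6, then back to O1. The whole step, left to right, is `CO[B:6](OC)[CH2:5][CH:2]=[CH2:8].FC(F)C[CH:7]=[O:1]>>CO[B:6](OC)[O:1][C@@H:7](CC(F)F)[CH2:8][CH:2]=[CH2:5]`. As drawn, from left to right, this step is an allylboration of an aldehyde.

Note to self: read the left side atom by atom. `[CH2:8]=[CH:2][CH2:5][B:6](OC)OC` is dimethyl allylboronate. B6 carries two methoxy groups and the methylene C5; C5 is bonded to the alkene carbon C2, which bears one hydrogen and is double-bonded to the terminal methylene C8. `[O:1]=[CH:7]CC(F)F` is a three-carbon aldehyde. C7 bears the carbonyl oxygen O1, one hydrogen and a methylene that carries a difluoromethyl group. The two fluorine atoms therefore stand on the carbon next but one to C7, and on none of the reacting atoms. Nothing but hydrogen sits on C5 and C8.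

Now the right side, `[CH2:5]=[CH:2][CH2:8][C@H:7](CC(F)F)[O:1][B:6](OC)OC`. Two bonds form: C8-C7 is a new bond between the alkene terminus and the carbonyl carbon, and B6-O1 is a new bond between boron and the carbonyl oxygen. One bond breaks: C5-B6 is lost. The remaining three bonds of the list change order: C2-C5 rises to a double bond, C8-C2 drops to a single bond, and O1-C7 drops to a single bond. So the allyl chain changes ends: the carbon once bonded to boron is now the methylene terminus of the alkene, and the old alkene terminus is now bonded to the former carbonyl carbon. C7 ends up as a stereocentre, drawn with a defined configuration, holding O1, C8, its hydrogen and the difluoroethyl chain. B6 ends up with three oxygens around it: O1 and the two methoxy oxygens, which stay on boron throughout the step as drawn.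

Energies are electronic, at B3LYP-D3(BJ)/def2-SVP in the gas phase, counted from the complex of the two partners; how far a bond has come means the share made of its change in Wiberg bond order between the path's two ends. The barrier comes to 16.5 kcal/mol, the reaction energy to -37.8 kcal/mol. The saddle point in numbers: C8-C7 2.33 Å (bond order 0.28), B6-O1 1.59 Å (bond order 0.65) and C5-B6 1.77 Å (bond order 0.67). 38%: so far, on the mean, the three forming and breaking bonds have come at the saddle point; over 67 steps of the class, computed alike, the median is 38%, and the middle eight tenths run from 29% to 45%: this step lies inside that span. Halved at the median of their reaction energies, -36.4 kcal/mol, these steps show a median of 34% at the saddle points of the more downhill half and of 43% in the other half: in this class the bonds have come less far at the saddle points of the more downhill steps; this step is of the more downhill half. Its class beside two others computed alike, in the order of their median reaction energies; each gives that median and the median of how far the bonds have come at the saddle points: this step's own class, 67 steps: -36.4 kcal/mol, 38%; 45 steps of the kind a 1,3-dipolar cycloaddition of an azimine to an alkene: -26.9 kcal/mol, 39%; 44 steps of the kind a loss of carbon dioxide from a 1,3,4-oxathiazol-2-one to a nitrile sulfide: +8.6 kcal/mol, 62%. Within 9 points of the median of this step's class: there lie eight of ten or more of its steps, and so much a next step of the class has to allow for; less far the more downhill that next step is.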